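`CCC(=O)[N-:6][N+:1](C)=[CH2:8].C[CH:7]=[CH2:2]>>CCC(=O)[N:6]1[N:1](C)[CH2:8][C@@H:7](C)[CH2:2]1`

`CCC(=O)[N-:6][N+:1](C)=[CH2:8].C[Se][CH:7]=[CH2:2]>>CCC(=O)[N:6]1[N:1](C)[CH2:8][C@H:7]([Se]C)[CH2:2]1`

As drawn, from left to right, either reaction is a 1,3-dipolar cycloaddition of an azomethine imine to an alkene.

Both reactions start from the same azomethine imine, and nothing on it changes from the methyl member to the methylseleno member. In this dipole, N1 carries a methyl group and the positive charge and is double-bonded to the methylene end, C8. N6, next to it, carries the negative charge and a propanoyl group. The other molecule in each case is a terminal alkene, with C2 as its bare methylene end and C7 as its substituted carbon. In both reactions two bonds form: C8-C7 and N6-C2. Nothing comes apart as drawn; C8-N1 and C7-C2 each drop to a single bond. The one group that is changed stands on C7. The alkene of the methyl member is propene, with a methyl group there; the alkene of the methylseleno member is methyl vinyl selenide, with a methylseleno group bound to C7 through selenium. The changed group is therefore attached directly to a reacting atom, one that gains a bond. Each product is a five-membered ring of N6, N1, C8, C7 and C2, with the propanoyl group on N6, the methyl group on N1 and the changed group on C7.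

Either member's barrier starts from the separated molecules; the barriers are given in electronic energy, all of them at B3LYP-D3(BJ)/def2-SVP; both media use one set of geometries, optimised in the gas phase; at 1.0 kcal/mol or less a gap counts as too close to call.

In the gas phase the barrier is 9.0 kcal/mol for the methyl member and 5.8 kcal/mol for the methylseleno member; the gap is 3.2 kcal/mol, and the lower barrier is the methylseleno member's.

For the methyl member the barrier in a conductor-like polarizable continuum model of acetonitrile is 10.7 kcal/mol, for the methylseleno member it is 8.7 kcal/mol, a gap of 2.0 kcal/mol with the methylseleno member as the lower.

The methyl member's barrier moves by +1.7 kcal/mol from the gas phase to the conductor-like model of acetonitrile, the methylseleno member's by +2.9 kcal/mol; with its sign, as the methylseleno member's barrier less the methyl member's, the gap reads -3.2 kcal/mol and then -2.0 kcal/mol: a move of 1.2 kcal/mol.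

With 105 pairs of 134 reactions of this class counted, by size, the median move is 4.1 kcal/mol for a barrier and 0.8 kcal/mol for a gap, and eight gaps of ten move by 1.4 kcal/mol or less; the order that is called in the gas phase, in 79 pairs, stands in the conductor-like model of acetonitrile in 64, is turned round in none and is too close to call in 15; this pair is among those counted.

Where a further pair of the class comes in, what the gap is in the gas phase serves as the estimate in the conductor-like model of acetonitrile, and eight of ten stay within 1.4 kcal/mol of that; the barriers themselves move at least twice as far: 4.1 kcal/mol in the median against 0.8 kcal/mol; none of these numbers says how accurate the continuum model is.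

This pair's own move of the gap, 1.2 kcal/mol, lies within the 1.4 kcal/mol that covers eight cases of ten; the methylseleno member has the lower barrier in the gas phase and in the conductor-like model of acetonitrile alike: the order holds.

How often such an estimate holds was counted on some computed cases of the class; for further cases it may hold less often.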